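Question: follow the reaction `C[CH:8]=[O:1].C/[CH:7]=[N:9]/[CH:2](C)C>>C[CH:8]([OH:1])[CH:7](C)[N:9]=[C:2](C)C` from its reactant end to its product end, and name the bonds that change, the place of the transition state and the height of the barrier.

Answer: at the reactant end the structures are those drawn, the aldehyde `C[CH:8]=[O:1]` and the imine `C/[CH:7]=[N:9]/[CH:2](C)C`. In the aldehyde, C8 carries a methyl group and a hydrogen and is double-bonded to O1. In the imine, C7 carries a methyl group and a hydrogen and is double-bonded to N9; N9 is singly bonded to C2, and C2 bears two methyl groups and H2. On the product side, `C[C:2](C)=[N:9][CH:7](C)[CH:8](C)[OH:1]`, C8 is bonded to C7, O1 carries the former H2, and N9 is double-bonded to C2.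

Reading the two sides against each other gives the list of changes. Two bonds form: C8-C7 joins the two molecules, and O1-H2 is the new bond on the oxygen. One bond breaks: C2-H2 is lost. H2 passes from C2 to O1. Three other bonds change in order: C7-N9 drops to a single bond, C8-O1 drops to a single bond, and C2-N9 rises to a double bond. The six atoms C8, C7, N9, C2, H2 and O1 form the ring of the transition state.

Now the calculation enters. What follows is electronic energy at B3LYP-D3(BJ)/def2-SVP in the gas phase wherever nothing else is named, with each barrier counted from the complex of the two partners. The bond orders are of Wiberg's kind, in the IAO basis and the charges are IAO charges. The atoms to watch on the climb are C8, C7, O1, H2 and C2. At 24% of the stretch of the path in which the bonds change the electronic energy at B3LYP-D3(BJ)/def2-SVP in the gas phase is 15.3 kcal/mol above the complex of the two partners, with C8-C7 at 2.49 Å (bond order 0.07), O1-H2 at 1.70 Å (0.08), C2-H2 at 1.10 Å (0.82).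

Where does the transition state lie? The transition state lies at 59% of the stretch of the path in which the bonds change. Judged by how far the bond changes have come, the transition state is central. The path runs in one stage.

How high is the barrier at that saddle point? The calculation finds a barrier in electronic energy above the complex of the two partners at B3LYP-D3(BJ)/def2-SVP in the gas phase that comes to 32.8 kcal/mol. Beside it stands a barrier in electronic energy above the complex of the two partners at ωB97M-V/def2-TZVP//B3LYP-D3(BJ)/def2-SVP in the gas phase that comes to 39.0 kcal/mol.

On the other side of the transition state the bonds to read are again C8-C7, O1-H2 and C2-H2. At 99% of the stretch of the path in which the bonds change the electronic energy at B3LYP-D3(BJ)/def2-SVP in the gas phase is 2.4 kcal/mol above the complex of the two partners, with C8-C7 at 1.74 Å (bond order 0.86), O1-H2 at 0.97 Å (0.83), C2-H2 at 1.99 Å (0.03). At 99% of that stretch the path is not yet at its end: the energy there lies 13.7 kcal/mol above the minimum at the product end of the path. The step has a reaction energy in electronic energy between the minima at the two ends of the path at B3LYP-D3(BJ)/def2-SVP in the gas phase that comes to -11.3 kcal/mol.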